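Which bonds change in this step, and what barrier does the calculation give for it?

Start with what is drawn: `CC(C)(C)[S@@:4](=[O:9])[S:5][CH2:7]c1ccccc1>>CC(C)(C)[S:4][OH:9].c1ccc([CH:7]=[S:5])cc1`. S4 carries a tert-butyl group, a double bond to O9 and a single bond to S5, and it is drawn as a stereocentre. S5 links S4 to C7, and C7 carries a phenyl group and two hydrogens, one of them H7. As drawn, from left to right, this step is a syn elimination of a thiosulfinate over five centres, giving a thiocarbonyl compound and a sulfenic acid.

One molecule goes in and two come out. The sulfenic acid `CC(C)(C)[S:4][OH:9]` contains S4, O9 and H7, and the thiocarbonyl compound `[S:5]=[CH:7]c1ccccc1` contains C7, S5 and the phenyl group. H7 passes from C7 to O9: H7-C7 breaks and H7-O9 forms. S5-S4 breaks, and this is the bond that divides the two products. C7-S5 rises to a double bond, and S4-O9 drops to a single bond. At the saddle point the reacting atoms form a ring of five atoms: H7, C7, S5, S4 and O9.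

The level is B3LYP-D3(BJ)/def2-SVP throughout, and the kind of energy is electronic; no structure was relaxed in a solvent model: each such model acts on the gas-phase geometries as they are; every barrier is taken from the reactant at its lowest located minimum. This step's barrier stands at 14.8 kcal/mol in the gas phase and at 15.6 kcal/mol in a conductor-like polarizable continuum model of acetonitrile: a change of +0.8 kcal/mol. Across the 89 steps counted in this class, the barrier shifts by a median of +0.9 kcal/mol, in eight of ten steps by +0.1 kcal/mol to +1.5 kcal/mol; this step is one of the counted; it lies within that span. Turning to a further step of this class, to get the barrier in the conductor-like model of acetonitrile, add 0.9 kcal/mol to the one in the gas phase; the margin on that is 0.8 kcal/mol, the farthest that the span runs from its median; the margin speaks of the shift alone and leaves open whether the continuum model is right; at 0.8 kcal/mol the margin is over half of the median's 0.9 kcal/mol: the rule says which way the barrier shifts rather than how far. Carried out on this step, the rule gives 14.8 kcal/mol plus 0.9 kcal/mol, that is 15.7 kcal/mol; the calculation in the conductor-like model of acetonitrile gives 15.6 kcal/mol, so that 0.1 kcal/mol lies between the two, inside the margin; the barrier in the gas phase, left as it is, lies 0.8 kcal/mol from the value computed in the conductor-like model of acetonitrile. A basis as small as def2-SVP describes oxidised sulfur poorly. This step's gas-phase barrier is better taken from ωB97M-V/def2-TZVP, which on the same geometries gives 24.9 kcal/mol.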